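Look at the ring you start with, `O[c:6]1[nH][n:3][cH:9][cH:5]1`. It has five members: three carbons and two nitrogens that sit side by side. Which groups stand on the reacting atoms? C6 bears the hydroxyl group and is joined to C5 on one side and to the nitrogen that bears a hydrogen on the other. N3 bears no hydrogen; its ring neighbours are that same nitrogen and C9. C9 and C5 each bear one hydrogen and are joined to each other.

Now look at the product, `O[C@:6]12N[N:3]1[CH:9]=[CH:5]2`. What has changed in the drawing? One new bond crosses the ring: C6-N3 forms. C6 and N3 are both joined to the nitrogen that bears a hydrogen, so a small ring of those three atoms closes, and the same new bond closes a four-membered ring through C9 and C5. C6 now has four single bonds and is a stereocentre. Along the carbon side, C6-C5 and C9-N3 drop to single bonds and C5-C9 rises to a double bond. At the saddle point the reacting atoms C6 and N3 form a ring of three atoms with the nitrogen that bears a hydrogen.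

The saddle point and the minima on both sides of it were optimised at B3LYP-D3(BJ)/def2-SVP; every other level is a single point on those geometries. How high is the climb to the bicyclic product, and where does the product minimum lie? And how much does the number move when you change the level? One convention comes before any figure: energies are given in electronic energy at B3LYP-D3(BJ)/def2-SVP in the gas phase, unless something else is named, and a barrier is counted from the minimum at the reactant end of the path.

Start with the level of the geometries. The calculation gives a 97.0 kcal/mol barrier in electronic energy above the minimum at the reactant end of the path at B3LYP-D3(BJ)/def2-SVP in the gas phase. For the far end of the path it gives a reaction energy of 84.5 kcal/mol in electronic energy between the minima at the two ends of the path at B3LYP-D3(BJ)/def2-SVP in the gas phase.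

Next, keep the functional and the basis set and take the dispersion term away. What do you get? The calculation gives a 96.7 kcal/mol barrier in electronic energy above the minimum at the reactant end of the path at B3LYP/def2-SVP//B3LYP-D3(BJ)/def2-SVP in the gas phase, along with a reaction energy of 84.0 kcal/mol in electronic energy between the minima at the two ends of the path at B3LYP/def2-SVP//B3LYP-D3(BJ)/def2-SVP in the gas phase. As for the term itself, at B3LYP-D3(BJ)/def2-SVP, in electronic energy, the D3(BJ) dispersion term moves the barrier, counted from the minimum at the reactant end of the path, by 0.3 kcal/mol, which counts as about the same.

Now change the functional and the basis set. The next level gives a 93.4 kcal/mol barrier in electronic energy above the minimum at the reactant end of the path at M06-2X/def2-TZVP//B3LYP-D3(BJ)/def2-SVP in the gas phase. Against the starting value, going from B3LYP-D3(BJ)/def2-SVP to M06-2X/def2-TZVP//B3LYP-D3(BJ)/def2-SVP, in electronic energy in the gas phase, lowers the barrier, counted from the minimum at the reactant end of the path, by 3.6 kcal/mol. Its value for the product end is a reaction energy of 77.9 kcal/mol in electronic energy between the minima at the two ends of the path at M06-2X/def2-TZVP//B3LYP-D3(BJ)/def2-SVP in the gas phase.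

One functional remains, with that same basis set. Here the calculation gives a 91.6 kcal/mol barrier in electronic energy above the minimum at the reactant end of the path at ωB97M-V/def2-TZVP//B3LYP-D3(BJ)/def2-SVP in the gas phase, and for the product end a reaction energy of 77.3 kcal/mol in electronic energy between the minima at the two ends of the path at ωB97M-V/def2-TZVP//B3LYP-D3(BJ)/def2-SVP in the gas phase. And the shift for the barrier? The calculation finds that going from B3LYP-D3(BJ)/def2-SVP to ωB97M-V/def2-TZVP//B3LYP-D3(BJ)/def2-SVP, in electronic energy in the gas phase, lowers the barrier, counted from the minimum at the reactant end of the path, by 5.4 kcal/mol.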